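Notes to self, starting at the reactant end, where the two partners lie side by side and every bond is still as drawn. The first partner is `C1CC1[N+:8](=[CH2:6])[O-:7]`. In it N8 carries a cyclopropyl ring, a double bond to the methylene carbon C6, and the oxide oxygen O7; the formal charges are plus on N8 and minus on O7. The second partner is `COC[C:2]#[CH:5]`, an alkyne whose terminal carbon is C5 and whose inner carbon C2 holds the methoxymethyl group. The product is `COC[C:2]1=[CH:5][CH2:6][N:8](C2CC2)[O:7]1`, a ring of five atoms as drawn, running O7, C2, C5, C6, N8.

Reading the change off the drawings: C6-C5 forms and O7-C2 forms. C6-N8 drops to a single bond, and the triple bond C5-C2 is drawn as a double bond in the product. The cyclopropyl ring and the methoxymethyl group come through untouched. At the saddle point the reacting atoms make a ring of five atoms.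

Questions for the walk along the path. Where do C6 and C5, and O7 and C2, stand at the beginning of the stretch in which the bonds change? Where on that stretch does the transition state lie? Does the bond change come in one go or in separate parts? How high is the barrier?

Two conventions to write down once. For energies, barriers are counted from the complex of the two partners; unless something else is named they are given in electronic energy, in the gas phase, at B3LYP-D3(BJ)/def2-SVP. For bonding, the bond orders are of Wiberg's kind, in the IAO basis.

Start of the stretch, eyes on the two gaps that have to close: at 3% of the stretch of the path in which the bonds change the electronic energy at B3LYP-D3(BJ)/def2-SVP in the gas phase is 5.3 kcal/mol above the complex of the two partners, with C6-C5 at 2.63 Å (bond order 0.07), O7-C2 at 2.50 Å (0.06).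

Next thing to locate is the top. According to the calculation, the transition state lies at 39% of the stretch of the path in which the bonds change. On its character, judged by how far the bond changes have come, the transition state is early.

Now a point beyond the top, again looking at the same two contacts, carbon to carbon and oxygen to carbon: at 49% of the stretch of the path in which the bonds change the electronic energy at B3LYP-D3(BJ)/def2-SVP in the gas phase is 11.2 kcal/mol above the complex of the two partners, with C6-C5 at 1.97 Å (bond order 0.56), O7-C2 at 2.11 Å (0.39).

How are the two new bonds placed on the stretch, each by its own midpoint? For the carbon-carbon contact, C6-C5 reaches half of its change at 46% of the stretch of the path in which the bonds change. For the oxygen-carbon contact, O7-C2 reaches half of its change at 60% of that stretch. As to the shape of the whole change, along the path the bonds change in one stage.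

That leaves the height. The path's own top corresponds to a barrier in electronic energy above the complex of the two partners at B3LYP-D3(BJ)/def2-SVP in the gas phase that comes to 12.9 kcal/mol. On the same geometries, the single-point energies yield a barrier in electronic energy above the complex of the two partners at ωB97M-V/def2-TZVP//B3LYP-D3(BJ)/def2-SVP in the gas phase that comes to 16.5 kcal/mol.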